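Here is the step, read from the far end of the ligand to the metal. `[Rh+2:5]<-1<-2<-3<-4(<-[n:2]5c6c([nH]c(=O)n6Cc6ccccc6)cnc5-c5ccc(C)c[cH:6]5)(<-[c]5(C)[c]1(C)[c]2(C)[c]3(C)[c-]54C)[O:4]C(C)=[O:3]>>[Rh+2:5]<-1<-2<-3<-45(<-[O:4]=C([OH:3])C)(<-[n:2]6c(-c7[c:6]5cc(cc7)C)ncc5[nH]c(=O)n(Cc7ccccc7)c56)<-[c]5([c]1([c-]2([c]4([c]35C)C)C)C)C` Start at the benzyl group, whose methylene carbon sits on a nitrogen of a five-membered ring. That ring carries a carbonyl and a nitrogen bearing hydrogen, and it shares an edge with a six-membered ring holding two nitrogens, one of them N2. The carbon between those two nitrogens carries an aryl ring with a methyl group opposite the joining bond. C6 is an ortho carbon of that aryl ring, with H6 on it. From N2 the walk ends at rhodium, Rh5. The ligands of Rh5 at the start include pentamethylcyclopentadienyl and acetate. At the start C6 touches Rh5, though no bond is drawn. As drawn, Rh5-C6 and H6-O3 form, and C6-H6 breaks. What happens here is a metalation of an aromatic carbon by rhodium, with the proton passed to a bound carboxylate. The complex carries one positive charge in all, and no counterion was included. OrbMol v2 (a neural network potential) produced the coordinates and energies. O3 is the other oxygen of the acetate, a carbonyl on the carbon that also holds O4.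

The forecaster had the kind of step, the drawing and a short note on the start, and no number. It took the start for a pre-organised, weakly agostic complex on a cationic, electron-poor rhodium, with O3 waiting near H6, much of the cost of turning the aryl ring into place already paid, and a concerted proton shuttle through a six-membered ring to follow. It reasoned that the electron-rich ring donor made the acetate fairly basic and that the cationic charge acidified the bond from C6 to H6, which pointed to a modest barrier, with some strain from closing the five-membered metallacycle and a little crowding of the acetate by the ring methyls. It gave the aryl methyl little weight, as that group sat away from C6. At the transition state it pictured the metal-carbon bond nearly formed and the proton roughly midway in transfer. For the energy change it set a strong rhodium-aryl bond and a new oxygen-hydrogen bond against a lost carbon-hydrogen bond and a strong ionic rhodium-acetate bond, and it noted that neutral acetic acid was only a weak ligand through O4, though the cation held it well in the gas phase. It judged that these terms almost cancelled and left the step slightly uphill.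

Here is what the calculation found, geometry first. C6-H6 moves from 1.09 Å in the reactant form to 1.31 Å at the transition state. For C6-H6 at the saddle point the forecast came to 1.35 Å, 0.04 Å too long. At the transition state Rh5-C6 stands at 2.21 Å; it is 2.55 Å in the reactant form and 2.03 Å in the product form. On Rh5-C6 at the saddle point the forecaster named 2.19 Å, which is 0.02 Å too short. H6-O3 runs from 1.34 Å in the transition structure to 0.98 Å in the product form. The angle C6-H6-O3 is 167° at the saddle point. Rh5-O4 comes to 2.10 Å at the transition state, against 2.06 Å in the reactant form and 2.16 Å in the product form. Rh5-N2 measures 2.16 Å at the saddle point, against 2.16 Å in the reactant form and 2.14 Å in the product form. The angle N2-Rh5-C6 moves from 76° at the transition state to 78° in the product form. At the transition state the angle O4-Rh5-C6 comes to 98°.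

The energies come last. OrbMol v2 approximates ωB97M-V/def2-TZVPD; a small network trained at this level on similar steps corrected its electronic energies. Zero-point energy is missing from the electronic energies, while a hydrogen moves in this step. Values are gas-phase electronic energy, counted from the first minimum. The step costs a 5.8 kcal/mol barrier. The barrier rests on one initial conformer. The barrier counts from the form with one free carboxylate arm, not from the chelate. For the barrier the forecast stood at 12.0 kcal/mol, 6.2 kcal/mol too high. The second minimum sits 11.7 kcal/mol below the first. The same profile holds 17.5 kcal/mol for the reverse step. For the end minus the start the forecast was 2.0 kcal/mol, 13.7 kcal/mol too high.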